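`O=c1o[cH:9][cH:4][cH:3][cH:6]1.C1CC1[CH:1]=[CH2:5]>>O=C1O[C@H:9]2[CH:4]=[CH:3][C@@H:6]1[CH2:5][C@H:1]2C1CC1`

`O=c1o[cH:9][cH:4][cH:3][cH:6]1.COC[CH:1]=[CH2:5]>>COC[C@H:1]1[C@H:9]2OC(=O)[C@H:6]([CH:3]=[CH:4]2)[CH2:5]1`

The two reactions shown share their class: either one, taken from left to right as drawn, is a Diels-Alder reaction of a 2-pyrone with an alkene.

The single change between the two reactions is the group on C1: a cyclopropyl ring in the cyclopropyl member, a methoxymethyl chain in the methoxymethyl member. On the left-hand side of each reaction stand two separate molecules: the pyrone, with ring atoms C9, C4, C3 and C6, and the alkene C1-C5, whose C5 end is a methylene. On the right-hand side stands one molecule, a bridged bicyclic lactone. Two bonds form, C6-C5 and C9-C1, and they close a new six-membered carbon ring through C1, C5, C6, C3, C4 and C9. C5-C1 drops to a single bond, as do C4-C9 and C6-C3, and C3-C4 rises to a double bond. The carbonyl carbon and the ring oxygen now make a two-atom bridge between C6 and C9. On both sides the changed group sits directly on C1, an atom whose bonds change. On the right-hand side, C1 is a ring carbon bonded to C9 and C5. The cyclopropyl group joins C1 through one of its three ring carbons. The methoxymethyl group joins C1 through its methylene carbon, which carries the oxygen and then the methyl.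

For both members the reaction energy is taken between the separate, relaxed molecules of the two sides, right-hand side less left-hand side; the structures of reactants and products were optimised once, at B3LYP-D3(BJ)/def2-SVP, and their harmonic frequencies come from that level too; a difference of 1.0 kcal/mol or less is too close to call; above that, the lower reaction energy is the more negative or less positive one; the four reaction energies are computed at B3LYP-D3(BJ)/def2-SVP for the gas phase; in the free energies the temperature is 298.15 K and each molecule is an ideal gas at 1 atm; both reactions join two molecules into one; the entropy lost with the free motion of two molecules enters only the free energy, with a plus sign.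

In electronic energy the reaction energy of the cyclopropyl member is -25.5 kcal/mol and that of the methoxymethyl member -28.9 kcal/mol; the difference comes to 3.4 kcal/mol, and the lower value belongs to the methoxymethyl member.

The reaction energies in free energy are -7.0 kcal/mol (the cyclopropyl member) and -10.1 kcal/mol (the methoxymethyl member); the two differ by 3.1 kcal/mol, with the methoxymethyl member the lower.

The difference, the methoxymethyl member's reaction energy less the cyclopropyl member's, is itself a reaction energy: that of a formal exchange, the methoxymethyl member's reaction run forwards and the cyclopropyl member's run backwards.

The step from electronic energy to free energy changes the reaction energy of the cyclopropyl member by +18.5 kcal/mol and that of the methoxymethyl member by +18.8 kcal/mol: the difference goes from -3.4 kcal/mol to -3.1 kcal/mol, a change of 0.3 kcal/mol.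

For 168 counted pairs from 123 reactions of the class, 0.3 kcal/mol is the median size of a difference's change, 18.7 kcal/mol that of a reaction energy's shift; in eight pairs out of ten the change is 0.7 kcal/mol or less; of 118 pairs with a lower member in electronic energy, that member is still the lower in free energy in 105, the other one in none, and the call is too close in 13; this pair was itself counted for the class.

On a further pair from this class, the difference in electronic energy serves as the estimate in free energy, to within 0.7 kcal/mol eight times out of ten; in 105 of the 118 ranked pairs the lower member stays the same; for a single reaction energy the median shift is 18.7 kcal/mol: at least twice a difference's 0.3 kcal/mol; what is measured is the change of the kind of energy, not the error of the harmonic treatment.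

This pair: a change of 0.3 kcal/mol in the difference, within the 0.7 kcal/mol that covers eight pairs in ten; in electronic energy as in free energy, the lower reaction energy belongs to the methoxymethyl member.

How often such an estimate holds was counted on some computed cases of the class; for further cases it may hold less often.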